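`Fc1c(F)c(F)c(C[C:1]#[CH:9])c(F)c1F.C[BH:7]C`

Which bonds are made and which are lost between the two sides of this step, and what stands at its reacting atoms? A methylene group links the alkyne carbon C1 to a pentafluorophenyl ring, C9 at the end of the alkyne carries one hydrogen, and B7 carries two methyl groups and H7: `Fc1c(F)c(F)c(C[C:1]#[CH:9])c(F)c1F.C[BH:7]C>>C[B:7](C)/[CH:9]=[CH:1]/Cc1c(F)c(F)c(F)c(F)c1F`. As drawn, from left to right, this step is a hydroboration of an alkyne by a free monomeric borane, boron and hydrogen adding to one side over four centres.

The left side holds two molecules. The alkyne `[CH:9]#[C:1]Cc1c(F)c(F)c(F)c(F)c1F` is a three-carbon chain ending in C9; its methylene carbon is bonded to a benzene ring, and each of the other five ring carbons bears a fluorine. The borane `C[BH:7]C` is dimethylborane, with boron bonded to three atoms: two methyl carbons and H7. The right side holds one molecule, the alkenylborane `CB(C)/C=C/Cc1c(F)c(F)c(F)c(F)c1F`.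

Two bonds are new on the product side. C9-B7 joins boron to the end carbon of the former alkyne, and C1-H7 joins the hydrogen to the carbon that bears the methylene group. One bond is gone: B7-H7, as H7 passes from B7 to C1. The link C9-C1 is drawn triple on the left and double on the right. In the product, C9 bears B7 and its own hydrogen, and C1 bears the former H7 and the methylene group. Across the double bond, the dimethylboryl group and the methylene group are drawn trans, which places B7 and H7 cis.

Reaction energies are differences between the separate, relaxed molecules of the two sides; the two levels differ in how the energy is computed, not in the structures: the geometries are those of B3LYP-D3(BJ)/def2-SVP; the energies are electronic, in the gas phase. For this step the calculation gives a reaction energy of -56.5 kcal/mol at B3LYP-D3(BJ)/def2-SVP and of -52.9 kcal/mol at ωB97M-V/def2-TZVP, a shift of +3.6 kcal/mol. For this class (155 counted steps), the shift has a median of +3.7 kcal/mol, eight of ten from +2.9 kcal/mol to +4.3 kcal/mol; this step is among those counted and lies inside that span. For a further step in this class, add 3.7 kcal/mol to its reaction energy at B3LYP-D3(BJ)/def2-SVP to estimate the one at ωB97M-V/def2-TZVP, with a margin of 0.8 kcal/mol (how far that span reaches from its median); what the margin covers is the shift's spread among the counted steps, not the error of either level. Worked on this step, -56.5 kcal/mol plus 3.7 kcal/mol makes -52.8 kcal/mol; the calculation at ωB97M-V/def2-TZVP has -52.9 kcal/mol, a gap of 0.1 kcal/mol, inside the margin; taken over unchanged, the value at B3LYP-D3(BJ)/def2-SVP would lie 3.6 kcal/mol from the one at ωB97M-V/def2-TZVP.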